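`COc1cccc(-c2cc(C)[c:5]([N:4]=[N+:8]=[N-:3])[n:6]c2)c1`

The azide group sits on C5 of the pyridine ring, and the ring nitrogen N6 is the direct neighbour of C5, as drawn in this step: `COc1cccc(-c2cc(C)[c:5]([N:4]=[N+:8]=[N-:3])[n:6]c2)c1>>COc1cccc(-c2cc(C)[c:5]3[n:6](c2)[n:3][n:8][n:4]3)c1`. A methyl group stands on the other ring carbon next to C5. A methoxyphenyl group stands on the ring carbon two atoms along from N6, on the side away from C5. The one new bond on the drawing is N6-N3, which ties the ring nitrogen to the end nitrogen of the azide. The product carries a five-membered ring of four nitrogens and one carbon, fused to the pyridine ring.

The step drawn here, read from left to right, is an azide-tetrazole ring closure.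

Before any numbers, a chemist would look at what the closure has to pay for. The forecaster reasoned that the azide must bend toward N6 and, mistakenly, that two nitrogens must pyramidalize; in fact no nitrogen needs to do so to close the flat tetrazole ring. The pyridine ring would partly lose its delocalization along the way. The forecaster thought that the methyl group would slightly destabilize the open azide. It reasoned that the methoxyphenyl group would make N6 a slightly better attacker. The forecaster expected the closed form to end up favoured, thanks to the new bond and the new ring.

Now for the numbers: here the level is ωB97M-V/def2-TZVP//B3LYP-D3(BJ)/def2-SVP in the gas phase, energies are told in electronic energy and a barrier is measured from the reactant at its lowest located minimum, save where something else is named. The climb to the saddle point is a 19.5 kcal/mol barrier in electronic energy above the reactant at its lowest located minimum at ωB97M-V/def2-TZVP//B3LYP-D3(BJ)/def2-SVP in the gas phase. On the height of that climb, the blind forecast of 21.0 kcal/mol for the barrier in electronic energy above the reactant at its lowest located minimum at ωB97M-V/def2-TZVP//B3LYP-D3(BJ)/def2-SVP in the gas phase turned out 1.5 kcal/mol too high, which counts as a hit.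

A second starting point is the first minimum of the path itself, with a 19.5 kcal/mol barrier in electronic energy above the minimum at the reactant end of the path at ωB97M-V/def2-TZVP//B3LYP-D3(BJ)/def2-SVP in the gas phase.

Keep the geometries and swap the method, and the barrier in electronic energy above the reactant at its lowest located minimum in the gas phase, always with the saddle point and the minima on both sides as optimised at B3LYP-D3(BJ)/def2-SVP, comes to 19.8 kcal/mol at B3LYP-D3(BJ)/def2-SVP, 17.2 kcal/mol at B3LYP-D3(BJ)/6-31G(d), 20.7 kcal/mol at M06-2X/6-31G(d), 21.2 kcal/mol at ωB97X-D/def2-TZVP and 19.5 kcal/mol at ωB97M-V/def2-TZVP. Taking the methods one at a time, with B3LYP-D3(BJ)/def2-SVP as the reference, B3LYP-D3(BJ)/6-31G(d)//B3LYP-D3(BJ)/def2-SVP gives a barrier, counted from the reactant at its lowest located minimum, that is 2.6 kcal/mol lower, in electronic energy in the gas phase. Next, with B3LYP-D3(BJ)/def2-SVP as the reference, M06-2X/6-31G(d)//B3LYP-D3(BJ)/def2-SVP moves the barrier, counted from the reactant at its lowest located minimum, by no more than 0.9 kcal/mol, in electronic energy in the gas phase: the two values count as about the same. Then, with B3LYP-D3(BJ)/def2-SVP as the reference, ωB97X-D/def2-TZVP//B3LYP-D3(BJ)/def2-SVP gives a barrier, counted from the reactant at its lowest located minimum, that is 1.4 kcal/mol higher, in electronic energy in the gas phase.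

That leaves the far end of the step, the closed ring. The geometry method has a reaction energy of 0.3 kcal/mol in electronic energy between the minima at the two ends of the path at B3LYP-D3(BJ)/def2-SVP in the gas phase. The path ends with a reaction energy of -5.9 kcal/mol in electronic energy between the minima at the two ends of the path at ωB97M-V/def2-TZVP//B3LYP-D3(BJ)/def2-SVP in the gas phase. The step also has a reaction energy of -5.9 kcal/mol in electronic energy between the reactant and the product, each at its lowest located minimum at ωB97M-V/def2-TZVP//B3LYP-D3(BJ)/def2-SVP in the gas phase. The blind forecast of -5.0 kcal/mol for the reaction energy in electronic energy between the reactant and the product, each at its lowest located minimum at ωB97M-V/def2-TZVP//B3LYP-D3(BJ)/def2-SVP in the gas phase turned out 0.9 kcal/mol too high, which counts as a hit.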